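`C=CC[N:1]=[N+:7]=[N-:5].C[C:3](C)=[CH:9]CC#N`

The ring in which the bonds change holds five atoms, N1, N7 and N5 of the azide chain and C3 and C9 of the alkene, in the reaction `C=CC[N:1]=[N+:7]=[N-:5].C[C:3](C)=[CH:9]CC#N>>C=CC[N:1]1[N:7]=[N:5][C@@H:9](CC#N)[C:3]1(C)C`. Two bonds form, N1-C3 and N5-C9, and they close that ring. C3-C9 drops to a single bond, and so does N1-N7. C3 carries two methyl groups, and C9 carries a hydrogen and the cyanomethyl chain. N1 carries the allyl group, whose double bond stands outside the ring. The step drawn here, read from left to right, is a 1,3-dipolar cycloaddition of an azide to an alkene.

How high is the barrier of this step? How does its height depend on the kind of energy quoted? And from which point on the path is the climb counted? A first number needs a convention: unless something else is named, barriers are counted from the separated molecules and given in electronic energy, in the gas phase, at ωB97M-V/def2-TZVP//B3LYP-D3(BJ)/def2-SVP. For this saddle point the calculation gives a barrier of 19.4 kcal/mol at ωB97M-V/def2-TZVP//B3LYP-D3(BJ)/def2-SVP in the gas phase, in electronic energy, above the separated molecules. Zero-point energy comes in next, and the step shows a barrier of 20.4 kcal/mol at ωB97M-V/def2-TZVP//B3LYP-D3(BJ)/def2-SVP in the gas phase, in electronic energy with zero-point energy, above the separated molecules. The barrier, counted from the separated molecules, moves by 1.0 kcal/mol when electronic energy with zero-point energy takes the place of electronic energy at B3LYP-D3(BJ)/def2-SVP in the gas phase: the two values count as about the same. The next kind of energy brings a barrier of 19.7 kcal/mol at ωB97M-V/def2-TZVP//B3LYP-D3(BJ)/def2-SVP in the gas phase, in enthalpy, above the separated molecules. Free energy comes after that, with a barrier of 34.7 kcal/mol at ωB97M-V/def2-TZVP//B3LYP-D3(BJ)/def2-SVP in the gas phase, in free energy (harmonic, 1 atm), above the separated molecules. The barrier, counted from the separated molecules, rises by 15.3 kcal/mol when free energy (harmonic, 1 atm) takes the place of electronic energy at B3LYP-D3(BJ)/def2-SVP in the gas phase. The treatment of low modes after Grimme gives each vibration an entropy between that of a harmonic oscillator and that of a free rotor, closer to the rotor the softer the vibration, while zero-point energy and enthalpy stay harmonic. With this treatment the step has a barrier of 34.7 kcal/mol at ωB97M-V/def2-TZVP//B3LYP-D3(BJ)/def2-SVP in the gas phase, in free energy (low modes after Grimme, 1 atm), above the separated molecules. The standard state comes up next, and its change leads to a barrier of 32.8 kcal/mol at ωB97M-V/def2-TZVP//B3LYP-D3(BJ)/def2-SVP in the gas phase, in free energy (harmonic, 1 M), above the separated molecules and to a barrier of 32.8 kcal/mol at ωB97M-V/def2-TZVP//B3LYP-D3(BJ)/def2-SVP in the gas phase, in free energy (low modes after Grimme, 1 M), above the separated molecules.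

The count so far begins at the separated molecules. The two partners also form a complex, the minimum at the reactant end of the path, and this minimum is a starting point of its own. What does the climb come to from there? From that complex the calculation places a barrier of 24.6 kcal/mol at ωB97M-V/def2-TZVP//B3LYP-D3(BJ)/def2-SVP in the gas phase, in electronic energy, above the complex of the two partners. Free energy from this zero comes to a barrier of 28.1 kcal/mol at ωB97M-V/def2-TZVP//B3LYP-D3(BJ)/def2-SVP in the gas phase, in free energy (harmonic, 1 atm), above the complex of the two partners. The low-mode treatment at the same zero yields a barrier of 26.7 kcal/mol at ωB97M-V/def2-TZVP//B3LYP-D3(BJ)/def2-SVP in the gas phase, in free energy (low modes after Grimme, 1 atm), above the complex of the two partners. How far apart do the two zeros lie? Counted from the complex of the two partners the barrier in electronic energy at B3LYP-D3(BJ)/def2-SVP in the gas phase is 7.7 kcal/mol higher than counted from the separated molecules. Keep basis-set superposition in mind: with a double-zeta basis, partners that sit close use each other's basis functions, so the complex and the saddle point both come out a few kcal/mol too low relative to the separated molecules.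

The path ends in the ring of `C=CC[N:1]1[N:7]=[N:5][C@@H:9](CC#N)[C:3]1(C)C`, with N1 bonded to C3, N5 bonded to C9, and a double bond between N7 and N5. The step has a reaction energy of -21.8 kcal/mol at B3LYP-D3(BJ)/def2-SVP in the gas phase, in electronic energy, between the minima at the two ends of the path. The path shows a reaction energy of -26.5 kcal/mol at ωB97M-V/def2-TZVP//B3LYP-D3(BJ)/def2-SVP in the gas phase, in electronic energy, between the minima at the two ends of the path.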